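What can be read off the drawing comes first. The reaction `C/[N+:1]([CH2-:3])=[CH:4]\C.CC(=O)OCC[C:7]#[CH:6]>>CC(=O)OCC[C:7]1=[CH:6][C@@H:4](C)[N:1](C)[CH2:3]1` joins the ylide `[CH2-:3]/[N+:1](C)=[CH:4]/C` to a terminal alkyne. N1 carries a methyl group and stands between C3 and C4. C3 is a plain methylene end, and C4 carries a methyl group and one hydrogen. On the alkyne, C6 carries one hydrogen and C7 carries a saturated chain. Two bonds form, C4-C6 and C3-C7, and the product holds a five-membered ring.

What is changed between the two members? The alkyne `[CH:6]#[C:7]CCOC(C)=O` has an acetoxymethyl group on the methylene bonded to C7, and the alkyne `C#CCCC(=O)OC` has a (methoxycarbonyl)methyl group on that methylene. Neither group stands on a reacting atom. In the acetoxymethyl group, the methylene of the group is bonded to oxygen. In the (methoxycarbonyl)methyl group, it is bonded to a carbonyl carbon.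

What should so remote a change do to the barrier? The forecaster reasoned that neither group could conjugate with the triple bond. It reasoned that inductive pull would be left to act, and that the oxygen of the acetoxymethyl group would pull a little harder. The forecaster concluded that the two barriers would be about the same, with a small gap. Unless something else is named, an energy here is an electronic energy at ωB97M-V/def2-TZVP on geometries from B3LYP-D3(BJ)/def2-SVP in the gas phase and a barrier is counted from the separated molecules. On the two barriers: the blind forecast that the two barriers would come out about the same does not hold: the barrier in electronic energy above the separated molecules at ωB97M-V/def2-TZVP//B3LYP-D3(BJ)/def2-SVP in the gas phase for the acetoxymethyl member, -1.6 kcal/mol, is higher than that for the (methoxycarbonyl)methyl member, -2.7 kcal/mol. The blind forecast of 0.4 kcal/mol for the gap between the two barriers in electronic energy above the separated molecules at ωB97M-V/def2-TZVP//B3LYP-D3(BJ)/def2-SVP in the gas phase came out 0.7 kcal/mol too small.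

How far apart do the two members stand? In the calculation, the barrier in electronic energy above the separated molecules at ωB97M-V/def2-TZVP//B3LYP-D3(BJ)/def2-SVP in the gas phase of the acetoxymethyl member lies 1.1 kcal/mol above that of the (methoxycarbonyl)methyl member.

Next come the transition states. The chain stands on C7, and C3-C7 is the bond to ask about now. By bond order is meant the Wiberg bond order in the IAO basis, at B3LYP-D3(BJ)/def2-SVP. Across the pair, the two members are about the same in the C3-C7 distance, the share of its change in bond order that C4-C6 has made and the share of its change in bond order that C3-C7 has made, all at the transition state.

What of the bond at the other end of the alkyne? For C4-C6, C4-C6 at the transition state of the (methoxycarbonyl)methyl member, 2.51 Å, is shorter than that bond at the transition state of the acetoxymethyl member, 2.56 Å.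

How do the two new bonds compare inside each member? In the calculation, C4-C6 at the transition state of the acetoxymethyl member, 2.56 Å, and C3-C7, 2.59 Å, are about the same, while C4-C6 at the transition state of the (methoxycarbonyl)methyl member, 2.51 Å, is shorter than C3-C7, 2.60 Å. By progress, C4-C6 and C3-C7 are about equally far along at the transition state of the acetoxymethyl member, and C4-C6 and C3-C7 are about equally far along at the transition state of the (methoxycarbonyl)methyl member.

Where on the path do these structures stand? The transition state is early in both members.

Where does the step end? The reaction energy in electronic energy between the separate, relaxed molecules of the two sides at ωB97M-V/def2-TZVP//B3LYP-D3(BJ)/def2-SVP in the gas phase for the (methoxycarbonyl)methyl member, -91.8 kcal/mol, and that for the acetoxymethyl member, -91.6 kcal/mol, are about the same.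

One further comparison closes the pair: the barrier in electronic energy above the separated molecules at B3LYP-D3(BJ)/def2-SVP in the gas phase for the acetoxymethyl member, -3.6 kcal/mol, is higher than that for the (methoxycarbonyl)methyl member, -6.0 kcal/mol.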